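How far does the barrier of this step depend on the kind of calculation behind it, and what do I allow for on a next step like it?

Let us start from the drawing: `O=[C:2]1[CH2:1][CH2:6][O:8]1>>O=[C:2]=[O:8].[CH2:1]=[CH2:6]`. The step drawn here, read from left to right, is a loss of carbon dioxide from a beta-lactone ([2+2] cycloreversion to an alkene).

Take the reactant, `O=[C:2]1[CH2:1][CH2:6][O:8]1`, and read round its ring. The ring has four members: three carbons and one oxygen. C2 is the carbonyl carbon. It carries a doubly bonded oxygen outside the ring, and that oxygen has no label. It keeps its bond to C2 on both sides of the arrow. C2 also has two single bonds inside the ring, one to C1 and one to the ring oxygen O8. The ester group of the molecule is thus closed into the ring. C1 and C6 are methylene groups, and each bears two hydrogens. C1 stands beside the carbonyl carbon, and C6 stands beside the ring oxygen. Apart from the outer oxygen on C2, the ring carries no substituent at any of its atoms.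

Now for the bonds that change. Two bonds break: C1-C2 and C6-O8. These two share no atom, so the ring comes apart into two fragments, one holding C1 and C6, the other holding C2 and O8. No hydrogen changes its carbon. In the first fragment C1-C6 rises to a double bond, and that gives ethylene, `C=C`. In the second O8-C2 rises to a double bond, and C2 now bears two doubly bonded oxygens, as carbon dioxide, `O=C=O`.

Gas phase, electronic energies, barriers from the reactant at its lowest located minimum; the geometries come from B3LYP-D3(BJ)/def2-SVP. At M06-2X/def2-TZVP this step's barrier is 45.9 kcal/mol, at ωB97M-V/def2-TZVP 44.6 kcal/mol: a move by -1.3 kcal/mol. Of its class 166 steps are computed alike: for them that move has a median of -0.6 kcal/mol, and eight of ten lie between -1.2 kcal/mol and 0.0 kcal/mol: this step lies under the lower end of that span. A next step of this class computed alike: its barrier at M06-2X/def2-TZVP plus the class's median, give or take 0.6 kcal/mol, is what to expect at ωB97M-V/def2-TZVP: it held in eight of ten or more of these steps. For this step the sum did not come within the allowance: 45.3 kcal/mol, 0.7 kcal/mol from its barrier at ωB97M-V/def2-TZVP.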